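What does a forecaster think first on seeing `c1(cnc(C(O)=O)cc1)-c1c2c([n:3]cc1)cc(cc2)OC.[CH3:4][Br:2]>>c12c(cc(OC)cc1)[n+:3]([CH3:4])ccc2-c1cnc(cc1)C(=O)O.[Br-:2]`? The forecaster reasoned that the ring nitrogen N3 would use its lone pair to attack C4 from the back while bromide left. The drawing itself shows one bond forming, N3-C4, and one breaking, C4-Br2.

How high should the barrier be? Two neutral molecules would turn into a cation and an anion, and the forecaster argued that attraction between the partners would have to pay for that separation of charge. The forecaster thought that the methyl carbon and bromide as leaving group would lower the barrier. The methoxy group should help carry the positive charge on the ring nitrogen. The forecaster argued that the large polarisable ring system would spread that charge as well. The forecaster judged that the pyridyl ring bearing the carboxylic acid group would withdraw electron density only weakly. From all this the forecaster inferred a single figure for the barrier.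

What should the transition state look like? The forecaster pictured the carbon-bromine bond C4-Br2 stretched beyond its usual value and the forming bond N3-C4 longer than its final length.

Now the calculation. In kind, the step is an SN2 attack on an alkyl halide by a pyridine-type ring nitrogen. A neural network potential named OrbMol v2 produced both energies and geometries. Barriers count from the isolated molecules, in gas-phase electronic energy, unless noted.

How high is the climb? The calculation arrives at a barrier of 26.4 kcal/mol. The blind forecast of 19.0 kcal/mol for the barrier was 7.4 kcal/mol too low. The path started from a single initial conformer.

How do the reacting atoms line up at the transition state? They make an angle N3-C4-Br2 of 179° at the saddle.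

Which way does charge move between the partners? Charges and Wiberg bond orders were computed with GFN2-xTB. The substrate has given up charge at the transition state, and the bromomethane has taken up charge at the transition state.

How far have the two bonds changed? The computed structure pairs N3-C4 with a bond order of 0.43 at the transition state with C4-Br2 with a bond order of 0.51.

What are the lengths behind those bond orders? Take the bond that breaks. The optimised structures have C4-Br2 measuring 1.94 Å in the path's first minimum and C4-Br2 at 2.48 Å in the transition structure. The forecast of 2.50 Å for C4-Br2 proved 0.02 Å too long.

And the bond that forms? Here the optimised structures have an N3-C4 length of 1.47 Å at the path's end and N3-C4 at 1.91 Å in the transition state. The forecast of 2.03 Å for N3-C4 ended up 0.12 Å too long. The potential mimics ωB97M-V in def2-TZVPD.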